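I start with the drawing and nothing else: `O=[C:6]=[C:5](Cl)Cl.CC(=O)[C:3]#[C:2]C(F)(F)F>>CC(=O)[C:3]1=[C:2](C(F)(F)F)[C:5](Cl)(Cl)[C:6]1=O`. C5 carries two chlorine atoms. C6 sits next to it, with a double bond to C5 and a double bond to oxygen. C3 carries the acetyl group, so a carbonyl carbon stands right beside one end of the triple bond. C2 carries the trifluoromethyl group at the other end. Partner A is `O=[C:6]=[C:5](Cl)Cl`, which bears C5 and C6, and partner B is `CC(=O)[C:3]#[C:2]C(F)(F)F`, which bears C2 and C3. The step drawn here, read from left to right, is a [2+2] cycloaddition of a ketene with an alkyne to a cyclobutenone.

Now the bookkeeping. C5-C2 forms. C6-C3 forms. The product has a ring of four carbon atoms, with the oxygen still on C6 and both chlorine atoms still on C5. C5-C6 drops to a single bond. C3-C2 is drawn triple on the left and double on the right.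

That leaves me with open questions. Do the two new bonds grow at one pace, or does one run ahead? Which partner hands electrons to which? How high is the climb? What does bending each partner cost? Where does the step end? I take them one at a time.

I go to the saddle point. Charges are IAO charges and bond orders are Wiberg bond orders in the IAO basis, at B3LYP-D3(BJ)/def2-SVP. I want lengths, then progress. The optimised structure has C5-C2 at 2.83 Å and C6-C3 at 1.80 Å at the transition state. For comparison, the ring in the product has C5-C2 at 1.52 Å at the product end of the path and C6-C3 at 1.50 Å. How far has each new bond come? C5-C2 stands at 12% of its change in bond order at the transition state, and C6-C3 stands at 48% of its change in bond order. At the transition state, C5-C2 is less advanced than C6-C3. I commit to that picture of the two bonds.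

What about the two multiple bonds? The same structure holds C5-C6 with a bond order of 1.41 at the transition state and C3-C2 with a bond order of 2.29. Where does this point lie between the two ends? On average the two forming bonds stand at 30% of their change in bond order, and the saddle point is early. I check the motion as well. The saddle point has a single imaginary frequency of 280i cm-1. In that mode, C6-C3 makes up 98% of the stretching of the two forming bonds in the imaginary mode.

Now the electrons. Which way do they go? Partner B has given up 0.16 e of charge at the transition state, and partner A has taken up 0.16 e of charge at the transition state.

Now I need energies. The level is ωB97M-V/def2-TZVP//B3LYP-D3(BJ)/def2-SVP in the gas phase, the energies are given in electronic energy and a barrier is counted from the complex of the two partners, unless something else is named. How high is the climb? The calculation gives a barrier that comes to 27.1 kcal/mol in electronic energy above the complex of the two partners at ωB97M-V/def2-TZVP//B3LYP-D3(BJ)/def2-SVP in the gas phase. What does it cost to bend each partner into shape? The electronic distortion energy of partner B at B3LYP-D3(BJ)/def2-SVP in the gas phase, 5.4 kcal/mol, is smaller than that of partner A, 24.3 kcal/mol. Where does the step end? It ends with a -51.4 kcal/mol reaction energy in electronic energy between the minima at the two ends of the path at ωB97M-V/def2-TZVP//B3LYP-D3(BJ)/def2-SVP in the gas phase.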